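`COC(=O)c1cc([C:5](C2CC2)=[O:9])n2c(C)ccc(Br)c12.[FeH2:4]<-1<-2(<-[NH:7](CC[P:6]2(C(C)C)C(C)C)CC[P:8]1(C(C)C)C(C)C)<-[C-]#[O+]`

On both sides of the step the indolizine core keeps its methyl ester, its bromine and its ring methyl group, C5 keeps its cyclopropyl group and O9, and Fe4 keeps H4a and its ligands. The step reads `COC(=O)c1cc([C:5](C2CC2)=[O:9])n2c(C)ccc(Br)c12.[FeH2:4]<-1<-2(<-[NH:7](CC[P:6]2(C(C)C)C(C)C)CC[P:8]1(C(C)C)C(C)C)<-[C-]#[O+]>>COC(=O)c1cc([C@@H:5](C2CC2)[O-:9])n2c(C)ccc(Br)c12.[FeH+:4]<-1<-2(<-[NH:7](CC[P:6]1(C(C)C)C(C)C)CC[P:8]2(C(C)C)C(C)C)<-[C-]#[O+]`. The change drawn is a hydride transfer from iron to a carbonyl carbon, which gives an ion pair. By the drawing, C5-H4b forms while Fe4-H4b breaks. At the start Fe4 holds carbon monoxide and an amine pincer with two diisopropylphosphino arms, and H4a and H4b complete its ligand set. At the start the two drawn molecules lie together as one complex. The neural network potential OrbMol v2 produced both energies and geometries. The complex was treated as a singlet at all three points.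

The forecaster had the drawing, the kind of step, the method and a note on the starting form, but no number. The forecaster reasoned that H4b, sitting opposite the other hydride H4a, was weakly held by Fe4, and that the electron-donating phosphino arms kept the metal rich despite the carbon monoxide, which made H4b strongly nucleophilic. It expected H7 to hold O9 by a hydrogen bond, polarising the carbonyl as H4b moved to C5 and later anchoring the developing alkoxide. It judged that an outer-sphere transfer needed no free site on the metal, and it expected H7 to stay on N7 at this step. It reasoned that the fused ring and the cyclopropyl group both donated into C5, that the ester and bromine offset this only slightly, and that the ketone was therefore only mildly electrophilic, which pointed to a modest barrier. It judged charge separation costly, but it expected the contact between cation and alkoxide to repay much of that cost and the step to be slightly uphill. From this the forecaster expected a saddle point central to slightly late.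

OrbMol v2 imitates ωB97M-V/def2-TZVPD, and a small network trained at this level on similar steps corrected the electronic energies. Electronic energies contain no zero-point energy, and a hydrogen moves in this step. The scale is gas-phase electronic energy, from the first minimum. The calculation returns a 12.9 kcal/mol barrier. One conformer and arrangement of the partners was followed, and a lower one is not ruled out. For the barrier the forecast stood at 10.0 kcal/mol, 2.9 kcal/mol too low. The end lies 8.3 kcal/mol above the start. The guess for the end minus the start, 3.0 kcal/mol, came out 5.3 kcal/mol too low.

At the top of the barrier C5-H4b measures 1.61 Å. The forecast of 1.60 Å for C5-H4b at the transition state ended up 0.01 Å too short. At the top of the barrier Fe4-H4b is 1.69 Å. The guess of 1.66 Å for Fe4-H4b in the transition state ended up 0.03 Å too short. O9···H7 comes to 1.86 Å at the top of the barrier. N7-H7 measures 1.03 Å at the top of the barrier, and O9-C5 is 1.26 Å at the top of the barrier. At the top of the barrier Fe4-N7 comes to 2.06 Å, while Fe4-P6 is 2.22 Å at the top of the barrier. Fe4-P8 measures 2.20 Å at the top of the barrier, and Fe4-H4a stands at 1.53 Å at the top of the barrier.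

In the final drawing C5 carries the former H4b and the alkoxide oxygen O9, and Fe4 is a cation with H4a as its sole hydride. At the end H7 is still on N7 and holds O9, and the two ions lie together as a pair. At the end H4b still bridges to Fe4, although the drawing gives no bond. No bond lengths are given for the start and the end, as too few were checked. Just this one step of the cycle was computed.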